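What catches the eye first in `[N:8](Cc1c(cc(C(=O)OC)cc1)CN)([C@@H]1c2c(CCC1)cccn2)Cc1nc2c(cccc2)[nH]1.C[CH2:5][Br:6]>>COC(=O)c1ccc(C[N@@+:8](Cc2nc3ccccc3[nH]2)([C@H]2CCCc3cccnc32)[CH2:5]C)c(CN)c1.[Br-:6]`? The change drawn is a displacement of halide from an alkyl halide by a tertiary amine. The forecaster reasoned that two neutral partners would become a separated charge pair at the saddle point. It concluded that this charge pair should push the barrier up.

How open is the nitrogen? The forecaster pictured N8 as a nucleophile with three large groups around it. It reasoned that these groups would push the barrier up further. The ethyl group at C5 was thought to add a little to this. The forecaster expected the N8-C5 distance to be somewhat long at the transition state as a result.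

What might pull the other way? The forecaster reasoned that the ring hydrogen of the benzimidazole or the aminomethyl group could reach toward the departing bromide. It argued that the large ring framework would help to carry the charge. It assumed that the alkyl groups would make the amine richer in electrons than ammonia. All of this should bring the barrier down compared with a bare case. The forecaster expected C5-Br6 to be much stretched at the saddle point. The forecaster concluded with one figure for the barrier and one length for each of the two changing bonds.

How high does the barrier lie? A neural network potential named OrbMol v2 yielded energies and coordinates. The measure is gas-phase electronic energy, from the complex of both partners, unless noted. The climb comes out as a barrier of 36.5 kcal/mol. The blind forecast of 24.0 kcal/mol for the barrier ended up 12.5 kcal/mol too low. The path started from a single initial conformer.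

What is the shape around C5? Wiberg bond orders and charges are those of GFN2-xTB. The three reacting atoms show an angle N8-C5-Br6 of 155° in the transition state.

How long is the new bond? The computation yields N8-C5 of length 1.53 Å at the end of the path. Set beside it stands an N8-C5 distance of 2.07 Å at the saddle. The guess of 2.12 Å for N8-C5 came out 0.05 Å too long. Alongside comes N8-C5 with a bond order of 0.34.

And the bond to bromine? The other changing bond enters with C5-Br6 of length 1.95 Å at the start of the path. Its bonding is given by C5-Br6 with a bond order of 0.50 at the saddle point. The optimised geometry there has C5-Br6 of length 2.59 Å at the saddle point. The guess of 2.52 Å for C5-Br6 was 0.07 Å too short. The potential was built to copy ωB97M-V/def2-TZVPD.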